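`CCCCCCC1C[C@@H]2[C@](C=1c1ccccc1)(CCC2)[O:3][CH:4]1[CH2:1][CH2:2][CH2:5][CH2:6][CH2:7]1`

The part that moves is the ring C4-C7-C6-C5-C2-C1, and we put the whole molecule on the board around it: `CCCCCCC1C[C@@H]2[C@](C=1c1ccccc1)(CCC2)[O:3][CH:4]1[CH2:1][CH2:2][CH2:5][CH2:6][CH2:7]1`. What happens here is a cyclohexane ring passing out of its chair. We follow the ring first: C1, C2, C5, C6 and C7 are methylene carbons, and C4 alone carries a substituent, the oxygen O3. Beyond O3 sits a ring-fusion carbon shared by a cyclopentane and a cyclopentene. The double bond of the cyclopentene carries a phenyl group on the carbon next to that fusion carbon and a hexyl chain on its other end. All of that reaches the moving ring through the single link at O3. A neural network potential named OrbMol v2 provided both geometries and energies. The drawing leaves us some questions. Where does O3 stand on C4 at the start? What shapes does the ring take at the two minima? How much pucker does it carry along the way? What does the motion cost? O3 on C4 is equatorial in the starting chair. A chair stands at the start and a twist-boat at the end. At the top of the barrier the total pucker of the ring comes to 0.58 Å; it is 0.57 Å in the chair and 0.79 Å in the twist-boat. Now we turn to the energies. Gas-phase electronic energy is meant, measured from the first minimum. Leaving the chair, the ring climbs an 11.3 kcal/mol barrier. The path started from one starting conformer. The end lies 5.4 kcal/mol above the start. From the twist-boat we write down 5.9 kcal/mol for the reverse step. The potential approximates ωB97M-V in def2-TZVPD. Our board now holds two minima joined by one top. This is the first leg of a ring inversion; the way on to the other chair was not computed.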